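Study notes on one step: `CC[C:1](=[CH2:3])[CH2:8][O:7][C:4](N(C)C)=[S:6]>>CC[C:1]([CH2:3][S:6][C:4](N(C)C)=[O:7])=[CH2:8]`.

The forecaster's first thought was about the driving force: a carbon-oxygen double bond would replace a carbon-sulfur double bond, so the step should be clearly exothermic. That driving force should pull the transition state toward the reactant side, and the forecaster judged the transition state early. The carbon-oxygen bond at C8 would then be only moderately stretched. The sulfur-carbon bond at C3 would still be long and loose. The forecaster reasoned that a large sulfur atom with long bonds should hold the forming contact well beyond a normal carbon-sulfur single bond. It guessed a length for each of the two bonds from that picture. The dimethylamino group on C4 was thought to stabilise the carbon-sulfur double bond of the reactant. The forecaster concluded that this would hold the barrier up a bit. The forecaster assumed that gentle heating would be enough for this step, and it guessed a figure for the barrier in electronic energy.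

Now the drawing itself. In the reactant, O7 is bonded to C8 and to C4, S6 is double-bonded to C4, and C4 also bears the dimethylamino group. C1 carries the ethyl group, is double-bonded to the methylene end C3, and is singly bonded to C8. Counting round from S6 gives C4, O7, C8, C1 and C3, and the new contact closes the count at S6. S6-C3 forms and O7-C8 breaks. C4-O7 rises to a double bond and S6-C4 drops to a single bond. C8-C1 rises to a double bond and C1-C3 drops to a single bond. The ethyl group stays on C1, and the two methyl groups stay on the nitrogen.

The step drawn here, read from left to right, is a concerted [3,3] rearrangement of an O-allylic thiono compound to the S-allylic thiolo compound.

Energies next. What follows is electronic energy at ωB97M-V/def2-TZVP on geometries from B3LYP-D3(BJ)/def2-SVP in the gas phase wherever nothing else is named, with each barrier counted from the reactant at its lowest located minimum. For the step as a whole, the calculation arrives at a reaction energy in electronic energy between the separate, relaxed molecules of the two sides at ωB97M-V/def2-TZVP//B3LYP-D3(BJ)/def2-SVP in the gas phase that comes to -13.4 kcal/mol. The climb comes out as a 33.3 kcal/mol barrier in electronic energy above the reactant at its lowest located minimum at ωB97M-V/def2-TZVP//B3LYP-D3(BJ)/def2-SVP in the gas phase. The blind forecast of 28.0 kcal/mol for the barrier in electronic energy above the reactant at its lowest located minimum at ωB97M-V/def2-TZVP//B3LYP-D3(BJ)/def2-SVP in the gas phase came out 5.3 kcal/mol too low.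

Geometry after that, starting with the bond that breaks. The computed structures have O7-C8 at 1.44 Å at the reactant end of the path and O7-C8 at 1.91 Å at the transition state. The forecast of 1.95 Å for O7-C8 came out 0.04 Å too long, which counts as a hit. The bond that forms comes with S6-C3 at 1.84 Å at the product end of the path and S6-C3 at 2.61 Å at the transition state. The forecast of 2.55 Å for S6-C3 came out 0.06 Å too short, which counts as a hit.

How far have the bonds come? The bond orders are of Wiberg's kind, in the IAO basis and the charges are IAO charges, at B3LYP-D3(BJ)/def2-SVP. The two bonds drawn as forming and breaking appear as O7-C8 with a bond order of 0.42 at the transition state and S6-C3 with a bond order of 0.29. Around C4 there is C4-O7 with a bond order of 1.34 and S6-C4 with a bond order of 1.28. Around C1 there is C8-C1 with a bond order of 1.33 and C1-C3 with a bond order of 1.55.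

Charges go in pairs, reactant and transition state, and the oxygen pair is a charge of -0.33 e on O7 at the reactant end of the path and a charge of -0.45 e on O7 at the transition state. The sulfur pair is a charge of -0.30 e on S6 at the reactant end of the path and a charge of -0.24 e on S6 at the transition state. At the two methylene ends, the C8 pair is a charge of -0.04 e on C8 at the reactant end of the path and a charge of -0.09 e on C8 at the transition state. The C3 pair is a charge of -0.29 e on C3 at the reactant end of the path and a charge of -0.20 e on C3 at the transition state.

At the transition state the reacting atoms form a ring of six atoms, in a chair. This structure carries a single imaginary frequency of 403i cm-1. O7-C8 makes up 76% of the stretching of the two forming and breaking bonds in the imaginary mode, and S6-C3 makes up 24% of the stretching of the two forming and breaking bonds in the imaginary mode. Along the path the bonds change in one stage.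

Last question: where on the path does the transition state stand? O7-C8 stands at 54% of its change in bond order at the transition state, and S6-C3 stands at 30% of its change in bond order. The two forming and breaking bonds have made 42% of their change in bond order on average. O7-C8 is further along than S6-C3 at the transition state. The blind forecast that the transition state would be early does not hold: the transition state is central.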